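`COc1ccc[c:1]([N:5]=[N+:6]=[N-:9])[n:8]1>>COc1ccc[c:1]2[n:5][n:6][n:9][n:8]12`

`c1cc(-c2ccoc2)[n:8][c:1]([N:5]=[N+:6]=[N-:9])c1>>c1cc(-c2ccoc2)[n:8]2[n:9][n:6][n:5][c:1]2c1`

The two reactions drawn here belong to one class: read from left to right, each is an azide-tetrazole ring closure.

Same core in the methoxy member and the 3-furyl member: a pyridine ring with an azide group on the ring carbon C1, right beside the ring nitrogen N8. The azide chain hangs off C1 through N5, continues to N6 and ends at N9, with a formal plus charge on N6 and a formal minus charge on N9. Labels are the same in both members. The chain end reaches back to the ring: N8-N9 forms, and that is the one new bond drawn. Nothing breaks as drawn. C1-N5 gains double-bond character. Each product is a fused bicycle: a five-membered tetrazole ring, made of one carbon and four nitrogens, built onto the six-membered ring of the old pyridine. The two rings share C1 and N8. The products as drawn carry no formal charges. Now the one change. The methoxy member has a methoxy group on the ring carbon on the other side of N8. The 3-furyl member has a furan ring on that same carbon, joined through a furan carbon that is not bonded to the furan oxygen. That ring carbon is next to N8, the atom that gains a bond, and the group sits on neither reacting atom.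

Electronic energy and the gas phase apply to every barrier here; which barrier is the lower is said only for gaps over 1.0 kcal/mol; one set of geometries, from B3LYP-D3(BJ)/def2-SVP, serves both levels; the two barriers have the same kind of zero: the reactant at its lowest located minimum.

At M06-2X/def2-TZVP the calculation gives 25.9 kcal/mol for the methoxy member and 22.8 kcal/mol for the 3-furyl member, a gap of 3.1 kcal/mol with the 3-furyl member as the lower.

For the methoxy member the barrier at ωB97M-V/def2-TZVP is 22.7 kcal/mol, for the 3-furyl member it is 19.5 kcal/mol; between the two lies a gap of 3.2 kcal/mol, the 3-furyl member being the lower.

Set against M06-2X/def2-TZVP, ωB97M-V/def2-TZVP moves the methoxy member's barrier by -3.2 kcal/mol and the 3-furyl member's by -3.3 kcal/mol; taken as the 3-furyl member's barrier less the methoxy member's, the gap is -3.1 kcal/mol at M06-2X/def2-TZVP and -3.2 kcal/mol at ωB97M-V/def2-TZVP, a move of 0.1 kcal/mol.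

For the 442 pairs counted in this class, which 386 reactions make up, 3.5 kcal/mol is the median size of a barrier's move and 0.1 kcal/mol that of a gap's; eight of ten gaps move by 0.1 kcal/mol or less; counted over the 61 pairs whose gap is called at M06-2X/def2-TZVP: the same order at ωB97M-V/def2-TZVP in 54, the other order in none, too close to call in 7; this pair is among those counted.

When a further pair of the class is taken up, what the gap is at M06-2X/def2-TZVP serves as the estimate at ωB97M-V/def2-TZVP, and eight of ten stay within 0.1 kcal/mol of that; against a gap's 0.1 kcal/mol, a barrier's own median move is 3.5 kcal/mol: twice as much or more; what is counted is what the change of level does to a pair's gap, not the error of either level.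

The gap of this pair moves by 0.1 kcal/mol, which lies within the 0.1 kcal/mol that covers eight cases of ten; and the order stands: the lower barrier is the 3-furyl member's at M06-2X/def2-TZVP and at ωB97M-V/def2-TZVP.

How often such an estimate holds was counted on some computed cases of the class; for further cases it may hold less often.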